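What becomes of the two molecules and of their bonds in the step `[CH:1]#[N+:4][CH2-:3].C[C:2](C(F)(F)F)=[O:8]>>C[C@:2]1(C(F)(F)F)[CH:1]=[N:4][CH2:3][O:8]1`? On the left, the carbonyl carbon C2 of the ketone `C[C:2](=[O:8])C(F)(F)F` carries a methyl group and a trifluoromethyl group, and a double bond joins it to its oxygen O8. In the other molecule, `[CH:1]#[N+:4][CH2-:3]`, N4 stands between two carbon ends: C1, which bears one hydrogen and a triple bond to N4, and C3, a methylene end. N4 carries a formal positive charge and C3 a formal negative charge. The step drawn here, read from left to right, is a 1,3-dipolar cycloaddition of a nitrile ylide to a carbonyl group. The right side holds one molecule, `C[C@:2]1(C(F)(F)F)[CH:1]=[N:4][CH2:3][O:8]1`, whose five-membered ring is made of three carbons, one nitrogen and one oxygen. Two bonds form, and each joins an end of the ylide to an end of the carbonyl group: C1-C2 links the two carbons, and C3-O8 links the methylene end to the oxygen. No bond between two atoms is gone on the product side. C2-O8 drops to a single bond, and the triple bond from C1 to its nitrogen neighbour is drawn as a double bond in the product. Neither formal charge remains on the right side. C2 now bears four different groups and is drawn as a stereocentre of one configuration. A single level serves throughout, B3LYP-D3(BJ)/def2-SVP in the gas phase, for geometries and harmonic frequencies too; the two reaction energies told here are taken between the separate, relaxed molecules of the two sides, as the product side's energy less the reactant side's; the class is one in which two molecules become one; 298.15 K, every species an ideal gas at 1 atm. The electronic reaction energy of this step, -58.8 kcal/mol, becomes -39.0 kcal/mol in free energy: the correction amounts to +19.8 kcal/mol. +15.3 kcal/mol is the entropy term by itself: two freely moving molecules have become one, which trades translation and rotation for vibration; the rest of the correction, +4.5 kcal/mol, is zero-point energy and thermal enthalpy. Over all 22,021 computed steps in which two molecules become one, whatever their class, none larger than 28 non-hydrogen atoms, the corrections have their median at +18.1 kcal/mol; +16.1 kcal/mol to +19.7 kcal/mol holds four in five; so a step of no known class is estimated by its electronic reaction energy plus 18.1 kcal/mol, with 2.0 kcal/mol as the margin. That margin comes from the classes counted, most of them cycloadditions, and does not hold for every class: many steps that join two molecules add only about 15 kcal/mol. Counting this class alone, 51 steps give a median correction of +19.9 kcal/mol, four in five between +18.4 kcal/mol and +20.6 kcal/mol; the step told here stands inside that range. For a further step of the class: add 19.9 kcal/mol to its electronic reaction energy to obtain the one in free energy; margin 1.5 kcal/mol (how far that range reaches from its median); the margins told here describe the correction's spread, not the reaction energy's accuracy. This step by the coarser rule: -40.7 kcal/mol, against -39.0 kcal/mol from the calculation, a gap of 1.7 kcal/mol, inside that rule's margin of 2.0 kcal/mol. The class's rule, worked likewise: -58.8 kcal/mol plus 19.9 kcal/mol gives -38.9 kcal/mol, 0.1 kcal/mol from the computed -39.0 kcal/mol, inside the class's margin of 1.5 kcal/mol; the nearer estimate is the class's.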